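Bonds to track, by label, in `CCO[C@]1(C)C[C@H:8]2[CH:4]=[N:9][C@@H:5]1[N:1]=[N:2]2>>CCO[C@]1(C)C[CH:8]=[CH:4][N:9]=[CH:5]1.[N:2]#[N:1]`: C8-N2, N1-C5, C8-C4, N2-N1, C5-N9 and N9-C4. The step drawn here, read from left to right, is a retro-Diels-Alder loss of dinitrogen from the bicyclic adduct of an azine and an alkene.

Reactant first. It is a bicycle with two bridgeheads, C8 and C5, each carrying one hydrogen, and three bridges of two atoms each run between them. Any two bridges close a six-membered ring with the bridgeheads, so the bicycle holds three such rings. One bridge is the nitrogen pair: N1 sits on C5, N2 sits on C8, and the two are joined by a double bond. The second bridge is the imine unit: C4 sits on C8 and carries one hydrogen, N9 sits on C5 and carries none, and these two are also joined by a double bond. The third bridge is all carbon and saturated: a methylene group on C8, and on C5 a quaternary carbon bearing a methyl group and an ethoxy group. Neither of these two carbons has a label, and no bond at either one changes as drawn.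

Now the changes. Two bonds break, C8-N2 and N1-C5, and these are the two links between the nitrogen pair and the bridgeheads. N2-N1 rises to a triple bond, which makes that pair the dinitrogen molecule. N9-C4 drops to a single bond. C8-C4 rises to a double bond, and C5-N9 rises to a double bond. No two atoms that are unbonded in the reactant become bonded here.

The organic product is a single six-membered ring with N9 as its one nitrogen, and C8, C4 and C5 each bear one hydrogen. C8 and C5 are stereocentres in the reactant and are no longer stereocentres in this ring, while the carbon with the ethoxy group remains one.

Counted from the reactant at its lowest located minimum; in this class one molecule passes through the saddle point; all at B3LYP-D3(BJ)/def2-SVP, geometries and harmonic frequencies too, as an ideal gas at 298.15 K and 1 atm. A Gibbs free energy of activation adds to the electronic barrier the changes in zero-point energy, thermal enthalpy and, times minus the temperature, entropy. The barrier goes from 7.6 kcal/mol in electronic energy to 5.2 kcal/mol in free energy: by -2.4 kcal/mol. One molecule keeps its translation and nearly all its rotation: the entropy term alone comes to -0.7 kcal/mol. Over 214 counted reactions of the class: a median of -2.2 kcal/mol, -2.4 kcal/mol to -1.9 kcal/mol for four in five; here it lies at the lower end of that range. Taking 2.2 kcal/mol off the electronic barrier of each of these reactions gave the one in free energy to within 0.3 kcal/mol in at least four cases in five: the margin to keep. Here: 5.4 kcal/mol with the median correction, 5.2 kcal/mol by the calculation: 0.2 kcal/mol apart, inside the margin.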